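Take the step on the board: `CC(C)[S:7][O:2][CH2:5][C:8]#[C:9]C#N>>CC(C)[S@@:7](=[O:2])[C:9](C#N)=[C:8]=[CH2:5]`. The forecaster thought of sulfur before anything else: the lone pair on S7 should reach across to C9 as the bond C5-O2 lets go. As drawn, from left to right, this step is a [2,3]-sigmatropic rearrangement of a propargylic sulfenate to an allenyl sulfoxide.

Read the drawing with me. In the reactant an isopropyl group sits on S7, S7 is bonded to O2, and O2 is bonded to C5. C5 is joined to the alkyne carbon C8, whose partner C9 carries the cyano group. In the product S7 is bonded to C9, O2 is doubly bound to S7, and C5 has become the methylene end of an allene.

What shape should you picture for the passage between them? The forecaster pictured S7, O2, C5, C8 and C9 as one cyclic array with both bond changes coupled through the pi system. The forecaster mistakenly expected the cyano group on C9 to make that carbon the electron-poor end of the alkyne, so that the sulfur lone pair should add to it readily; in fact the cyano group makes the far carbon, C8, the electrophilic end. And the energy? The forecaster argued that trading a weak sulfur-oxygen single bond for a strong sulfur-oxygen double bond should carry the step well downhill. It reasoned that such a step through an organised array should have a low barrier. What of the look of the transition state? The forecaster concluded that a step so far downhill should pass through an early transition state. It expected the breaking bond C5-O2 to be stretched beyond its single-bond length and the forming bond C9-S7 to be still beyond its final value.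

Now turn to the calculation, and begin with the shape of the path: the path runs in one stage. You need one convention for every energy to come: here the level is PBE0-D3(BJ)/def2-TZVP//B3LYP-D3(BJ)/def2-SVP in the gas phase, energies are told in electronic energy and a barrier is measured from the minimum at the reactant end of the path, save where something else is named. The step as a whole comes out with a -4.5 kcal/mol reaction energy at PBE0-D3(BJ)/def2-TZVP//B3LYP-D3(BJ)/def2-SVP in the gas phase, in electronic energy, between the minima at the two ends of the path. Does a surrounding medium matter to the climb? At B3LYP-D3(BJ)/def2-SVP, in electronic energy, the SMD (solvation model based on density) continuum model of acetonitrile in place of the gas phase moves the barrier, counted from the reactant at its lowest located minimum, by 0.1 kcal/mol: the two values count as about the same. So how high is the pass itself? Level after level on the same structures (the saddle point and the minima on both sides, from B3LYP-D3(BJ)/def2-SVP), the barrier in electronic energy above the minimum at the reactant end of the path in the gas phase reads 20.5 kcal/mol at B3LYP-D3(BJ)/def2-SVP, 15.0 kcal/mol at B3LYP-D3(BJ)/def2-TZVP, 21.1 kcal/mol at PBE0-D3(BJ)/def2-SVP, 26.7 kcal/mol at ωB97X-D/def2-SVP and 15.7 kcal/mol at PBE0-D3(BJ)/def2-TZVP. The blind forecast of 15.0 kcal/mol for the barrier in electronic energy above the minimum at the reactant end of the path at PBE0-D3(BJ)/def2-TZVP//B3LYP-D3(BJ)/def2-SVP in the gas phase was 0.7 kcal/mol too low, which counts as a hit.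

Where do the atoms stand at the top of that pass? Take the breaking bond. The starting structure has a C5-O2 distance of 1.42 Å at the reactant end of the path. The saddle region then shows a C5-O2 distance of 1.89 Å at the transition state. The forecast of 1.90 Å for C5-O2 was 0.01 Å too long, which counts as a hit.

Next, the new bond to sulfur, which settles at a C9-S7 distance of 1.89 Å at the product end of the path. The optimised transition state has a C9-S7 distance of 2.30 Å at the transition state. The forecast of 2.45 Å for C9-S7 was 0.15 Å too long, which counts as a hit.

What are the electrons doing at this point? You need the vocabulary for that: bond orders are Wiberg bond orders in the IAO basis and charges are IAO charges, at B3LYP-D3(BJ)/def2-SVP. The two drawn changes carry a C9-S7 bond order of 0.39 at the transition state and a C5-O2 bond order of 0.47. Around the ring of reacting atoms you read a C8-C5 bond order of 1.43, an O2-S7 bond order of 1.14 and a C9-C8 bond order of 2.17. Watch the charges next: you have a charge of 0.29 e on S7 at the reactant end of the path and then a charge of 0.70 e on S7 at the transition state. The oxygen partner shows a charge of -0.49 e on O2 at the reactant end of the path and then a charge of -0.64 e on O2 at the transition state.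

How far has each bond come? C9-S7 stands at 53% of its change in bond order, and C5-O2 stands at 52% of its change in bond order. Along the path C9-S7 and C5-O2 change together. C9-S7 and C5-O2 are about equally far along at the transition state. The blind forecast that the transition state would be early does not hold: the transition state is central.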